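`C[C@@H:7]1[CH:9]=[C:3](c2cccc(F)c2)[CH2:5][N:2]=[N:8]1`

A methyl group on C7 and a meta-fluorophenyl group on C3 are the only substituents on the ring in `C[C@@H:7]1[CH:9]=[C:3](c2cccc(F)c2)[CH2:5][N:2]=[N:8]1>>C/[CH:7]=[CH:9]/[C:3](c1cccc(F)c1)=[CH2:5].[N:2]#[N:8]`. The ring has six atoms, four carbons and two nitrogens, and the two nitrogens, N2 and N8, are bonded to each other by a double bond. C7 carries the methyl group and one hydrogen, is bonded to N8 and C9, and is the one stereocentre in the drawing. C5 is a plain methylene carbon between N2 and C3. C9 has one hydrogen and shares the ring's carbon-carbon double bond with C3, so the fluorophenyl group stands on one end of that double bond and the methyl group on the carbon next to the other end. Each nitrogen is tied to a carbon one bond away from that double bond. The fluorine lies on the benzene ring, away from all six ring atoms, and no atom is drawn with a formal charge.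

Now read across the arrow. For the two nitrogens to leave as dinitrogen, C7-N8 and C5-N2 must break. That is all the breaking there is, and no new link appears between atoms that were apart. The four carbons stay in one chain, C7 to C9 to C3 to C5, and their bonds must be rearranged. C7-C9 rises to a double bond, C3-C5 rises to a double bond, and C9-C3 drops to a single bond. The organic product is the diene `[CH2:5]=[C:3](/[CH:9]=[CH:7]/C)c1cccc(F)c1`, with the methyl group at one end of the chain, a bare methylene at the other and the fluorophenyl group on an inner carbon. The stereocentre at C7 is gone, and the new double bond at that carbon is drawn trans.

How high is the barrier of this step?

Energies are electronic, at B3LYP-D3(BJ)/def2-SVP; the barrier is counted from the minimum at the reactant end of the path; each number in a solvent rests on single points at the gas-phase geometries and is set against the gas phase; 0.5 kcal/mol or less counts as about the same. The calculation finds a barrier of 9.0 kcal/mol in the gas phase for this step. With the conductor-like model, acetonitrile raises the barrier by 1.8 kcal/mol; toluene raises it by 1.0 kcal/mol. With SMD, acetonitrile raises the barrier by 2.4 kcal/mol; toluene raises it by 1.3 kcal/mol. For acetonitrile SMD leaves the barrier 0.6 kcal/mol above the conductor-like model's, the larger of the two gaps between the models. By charge is meant the IAO charge. The labelled atoms are the six ring atoms as drawn, N2 and N8 with C5, C3, C9 and C7, and at them C7-N8 and C5-N2 break, N2-N8 rises to a triple bond, C7-C9 and C3-C5 rise to double bonds, and C9-C3 drops to a single bond. The labelled atoms bear about as much charge, whatever its sign, at the transition state as at the reactant end of the path. In every 100 steps computed alike whose labelled atoms bear about as much charge, signs aside, at the transition state, acetonitrile in the conductor-like model lowers the barrier in 51, raises it in 16 and leaves it about the same in 33: this step belongs to the 16 with the higher barrier; in SMD acetonitrile raises this step's barrier.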